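A: Let us read `C[C:4](N)([CH:8]1C[C:7]1=O)[CH:1](C)C` as drawn. C4 is a quaternary carbon that bears a methyl group, an amino group, the isopropyl carbon C1 and the ring carbon C8. C8 sits in a three-membered ring with a methylene carbon and the carbonyl carbon C7.

B: And the product, `C/[C:4](N)=[CH:8]\C[C:7](=O)[CH:1](C)C`?

A: An open chain. In the product C1 is bonded to C7, which remains a carbonyl carbon. C8 keeps the methylene neighbour and has a double bond to C4, where the amino group and the methyl group remain.

B: Which bonds change, then?

A: C1-C4 breaks and C7-C8 breaks. C1-C7 forms. C4-C8 rises to a double bond. The reacting atoms C1, C4, C8 and C7 make a ring of four atoms at the transition state.

B: What would one expect from the structures alone?

A: The forecaster pictured the isopropyl carbon bridged between its old and its new partner at the saddle point. The forecaster reasoned that the lone pair of the amino group could push into C4 as C1 departs, so that the departure should be easy. It reasoned that the electron push originates there, so the breaking of C1-C4 should be the more advanced change compared with the forming of C1-C7. The forecaster expected C1-C4 to be only stretched, and it expected the new contact C1-C7 to be the longer of the two.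

B: How long are the three bonds at the saddle point?

A: The calculation gives lengths of 2.59 Å for C1-C4 and 1.52 Å for C7-C8 and 2.20 Å for C1-C7 at the transition state.

B: So how do the two distance estimates stand?

A: On the breaking bond at the amine carbon: the forecast of 1.95 Å for C1-C4 came out 0.64 Å too short. On the forming bond at the carbonyl carbon: the forecast of 2.15 Å for C1-C7 came out 0.05 Å too short, which counts as a hit.

B: Lengths are one thing. How far has each bond come in bond order?

A: A word on definitions: charges are IAO charges and bond orders are Wiberg bond orders in the IAO basis, at B3LYP-D3(BJ)/def2-SVP on the data set's geometries. On the breaking bond to the isopropyl carbon: C1-C4 stands at 74% of its change in bond order at the transition state. On the forming bond: C1-C7 stands at 37% of its change in bond order.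

B: And the comparison between these two?

A: On that pair: the blind forecast that C1-C4 would be further along than C1-C7 at the transition state holds: at the transition state, C1-C4 is further along than C1-C7.

B: What of the ring bond?

A: On the bond within the three-membered ring: C7-C8 stands at 19% of its change in bond order at the transition state. The calculation also finds C4-C8 with a bond order of 1.06.

B: Where does the saddle point stand between the two sides overall?

A: On average the three forming and breaking bonds stand at 43% of their change in bond order, and the saddle point is central.

B: Does the isopropyl carbon carry charge while it sits between its two partners?

A: The calculation puts -0.24 e on C1 at the transition state and 0.23 e on C4. The carbonyl carbon shows 0.34 e on C7.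

B: Now the energies. What did the forecaster think of the height?

A: The forecaster reasoned that a step releasing the three-membered ring should give off energy, and it thought that such a rearrangement would usually have a moderate barrier. The forecaster argued that an unassisted shift of a secondary alkyl group with three bonds changing at once would not be cheap.

B: The convention, please.

A: Here it is: barriers are counted from the reactant as the data set optimised it on its own; unless something else is named they are given in electronic energy, in the gas phase, at B3LYP-D3/TZVP. The RGD1 data set reports no path followed from this saddle point at a DFT level; it assigned the saddle point to this reaction with a trained classifier; the energies, at B3LYP-D3/TZVP, are the set's own, and the bond orders and charges are ours, at B3LYP-D3(BJ)/def2-SVP on the set's geometries. The data set lists this step in the opposite direction: the side told here as the reactant is the one that it lists as the product, and the barrier told here is counted from the data set's own energies of the saddle point and of that side.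

B: How high is the barrier?

A: The calculation gives a 62.9 kcal/mol barrier in electronic energy at B3LYP-D3/TZVP in the gas phase (above the reactant as the data set optimised it on its own).

B: And the estimate?

A: On the height: the blind forecast of 30.0 kcal/mol for the barrier in electronic energy at B3LYP-D3/TZVP in the gas phase (above the reactant as the data set optimised it on its own) came out 32.9 kcal/mol too low.

B: How do the two sides compare?

A: The calculation gives a reaction energy in electronic energy at B3LYP-D3/TZVP in the gas phase (between the molecules of the two sides, each as the data set optimised it on its own) that comes to -32.2 kcal/mol.

B: And the way back?

A: For the back reaction the calculation gives a 95.1 kcal/mol reverse barrier in electronic energy at B3LYP-D3/TZVP in the gas phase (above the product as the data set optimised it on its own).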